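Which bonds have to be made and which broken when `O=[C:6]1[CH2:9][CH:2]=[CH:3][C@H:8](Cc2ccccc2)[O:5]1>>O=[C:6]=[O:5].c1ccc(C/[CH:8]=[CH:3]\[CH:2]=[CH2:9])cc1` runs from left to right, and what can we say about its barrier?

Let us take the bonds by their labels. Two bonds have to break, C9-C6 and C8-O5. No bond forms between atoms that are apart in the reactant; the other four changes, at C9-C2, C3-C8, O5-C6 and C2-C3, are changes of order between atoms already joined. The step drawn here, read from left to right, is a retro-hetero-Diels-Alder loss of carbon dioxide from a 3,6-dihydro-2-pyranone to a diene.

Start with the reactant, `O=[C:6]1[CH2:9][CH:2]=[CH:3][C@H:8](Cc2ccccc2)[O:5]1`. It is a six-membered cyclic ester, and walking round the ring from the oxygen gives O5, C6, C9, C2, C3, C8 and back to O5. C6 is the carbonyl carbon: it bears a doubly bonded oxygen outside the ring and is tied to O5 and C9. C9 is a methylene group between C6 and the alkene carbon C2. C2 and C3 carry one hydrogen each and share the ring's one carbon-carbon double bond. C8 is a stereocentre: it bears one hydrogen and a benzyl group, and it joins C3 to O5.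

Breaking C9-C6 and C8-O5 cuts the ring in two places. It leaves one fragment of C6 and O5 with the carbonyl oxygen, and another of C9, C2, C3 and C8. In the fragment of C6 and O5, O5-C6 rises to a double bond, giving the carbon dioxide `O=C=O`. In the diene `[CH2:9]=[CH:2]/[CH:3]=[CH:8]\Cc1ccccc1`, C9-C2 and C3-C8 each rise to a double bond and C2-C3 drops to a single bond. C9 ends as a terminal methylene, and C8, no longer a stereocentre, bears one hydrogen and the benzyl group, drawn cis to C2 across the new C3-C8 double bond.

Electronic energies in the gas phase, barriers from the reactant at its lowest located minimum; both levels on geometries from B3LYP-D3(BJ)/def2-SVP. At M06-2X/def2-TZVP this step's barrier is 53.8 kcal/mol, at ωB97M-V/def2-TZVP 52.6 kcal/mol: a move by -1.2 kcal/mol. In its class, 476 steps computed alike, the same change comes to -1.4 kcal/mol in the median and to between -1.8 kcal/mol and -0.9 kcal/mol in eight of ten: this step lies inside that span. A next step of this class computed alike: its barrier at M06-2X/def2-TZVP plus the class's median, give or take 0.5 kcal/mol, is what to expect at ωB97M-V/def2-TZVP: it held in eight of ten or more of these steps. On this step itself 53.8 kcal/mol with the median added gives 52.4 kcal/mol, 0.2 kcal/mol from the 52.6 kcal/mol at ωB97M-V/def2-TZVP: within that allowance.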